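The forecaster could see the drawn structures, the bonds that change, the level, the medium and what was asked, and it could see no number from the calculation. The step is drawn as `CCC(=O)[C:4]1=[CH:3][CH:9]=[CH:1][C@@:7]1(C)[CH:5]=O>>CCC(=O)[C@:4]1([CH:5]=O)[CH:3]=[CH:9][CH:1]=[C:7]1C`. The step drawn here, read from left to right, is a [1,5]-sigmatropic shift of an acyl group around a cyclopentadiene ring.

The drawing is the way in. The ring holds five carbons. Counting around it from C4 gives C3, C9, C1 and C7, and C7 is bonded back to C4. In the reactant, C7 carries the methyl group and the formyl carbon C5, and its other two neighbours are C1 and C4. C4 carries the propanoyl group and is drawn double to C3, while C9 and C1 are drawn double to each other. C4 and C7 are neighbours in the ring, so the formyl group moves to the next ring atom: the C5-C7 bond breaks and the C5-C4 bond forms. The double bonds shift with it. C7-C1 rises to a double bond and C3-C9 rises to a double bond, while C4-C3 drops to a single bond and C9-C1 drops to a single bond. In the product, C4 holds both the propanoyl group and the formyl group, and C7 holds its methyl group and is drawn double to C1.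

The forecaster reasoned that an acyl group should be a good migrator here. It reasoned that the carbonyl carbon C5 could use its empty orbital to bind both ring ends at once. The carbonyl group should also stabilise partial charge during the loosening of the bond to C7. The propanoyl group on C4 should be a small obstacle at the receiving carbon. The forecaster pictured a bridged transition state that would be central. The forecaster expected both partial bonds to be long and nearly equal. It expected C5-C4 to be a touch shorter than C5-C7. The forecaster concluded with a figure for each of these two lengths and a figure for the barrier.

Now to the calculation, starting with the bond that has to go. The optimised reactant has C5-C7 measuring 1.55 Å at the reactant end of the path. The saddle point has C5-C7 measuring 1.94 Å at the transition state. The forecast of 2.20 Å for C5-C7 came out 0.26 Å too long.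

The bond that has to form comes next. The optimised product has C5-C4 measuring 1.55 Å at the product end of the path. The saddle point shows C5-C4 measuring 1.90 Å at the transition state. The forecast of 2.17 Å for C5-C4 came out 0.27 Å too long.

Lengths are one way to read this structure, and bond orders are another. For the bonds themselves, by bond order is meant the Wiberg bond order in the IAO basis, by charge the IAO charge, at B3LYP-D3(BJ)/def2-SVP. The migrating carbon at the saddle point has a C5-C4 bond order of 0.42 at the transition state and a C5-C7 bond order of 0.38. Around the ring, the same structure has a C7-C1 bond order of 1.34 and a C3-C9 bond order of 1.48. The two ring bonds drawn double in the reactant have a C4-C3 bond order of 1.25 and a C9-C1 bond order of 1.39. How far have the two main bonds come at this point? C5-C4 stands at 46% of its change in bond order, and C5-C7 stands at 61% of its change in bond order. On average the two forming and breaking bonds stand at 53% of their change in bond order. The blind forecast that the transition state would be central holds: the saddle point is central. Along the path the bonds change in one stage.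

That leaves the energy of the step. For the energies, the level is M06-2X/def2-TZVP//B3LYP-D3(BJ)/def2-SVP in the gas phase and the energies are given in electronic energy, unless something else is named; a barrier is counted from the minimum at the reactant end of the path. Between the two ends of the step the calculation places a 3.5 kcal/mol reaction energy in electronic energy between the minima at the two ends of the path at M06-2X/def2-TZVP//B3LYP-D3(BJ)/def2-SVP in the gas phase. The surroundings come next. Going from the gas phase to the SMD (solvation model based on density) continuum model of toluene at B3LYP-D3(BJ)/def2-SVP, in electronic energy, moves the barrier, counted from the reactant at its lowest located minimum, by 0.7 kcal/mol, which counts as about the same. Going from the gas phase to the SMD (solvation model based on density) continuum model of acetonitrile at B3LYP-D3(BJ)/def2-SVP, in electronic energy, raises the barrier, counted from the reactant at its lowest located minimum, by 1.2 kcal/mol.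

Then comes the climb itself. For the barrier, with the saddle point and the minima on both sides kept as optimised at B3LYP-D3(BJ)/def2-SVP, the barrier in electronic energy above the minimum at the reactant end of the path in the gas phase comes to 16.0 kcal/mol at B3LYP-D3(BJ)/def2-SVP, 15.3 kcal/mol at M06-2X/6-31G(d), 17.2 kcal/mol at ωB97X-D/6-311+G(d,p), 17.1 kcal/mol at ωB97X-D/def2-SVP and 14.8 kcal/mol at M06-2X/def2-TZVP. The blind forecast of 24.0 kcal/mol for the barrier in electronic energy above the minimum at the reactant end of the path at M06-2X/def2-TZVP//B3LYP-D3(BJ)/def2-SVP in the gas phase came out 9.2 kcal/mol too high.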